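A: The structures alone come first: `CN(C)[C@H]1[C@H](C=O)[C@@:2]2(C)[N:4]=[N:5][C@@H:6]1[N:9]=[N:8]2>>CN(C)[C@H]1[C@H](C=O)[C:2](C)=[N:4][N:5]=[CH:6]1.[N:9]#[N:8]`. The forecaster pictured one nitrogen bridge leaving as dinitrogen, and it expected the remaining ring to gain conjugation. As drawn, from left to right, this step is a retro-Diels-Alder loss of dinitrogen from the bicyclic adduct of an azine and an alkene.

B: Which bonds have to change in the drawing?

A: C2-N8 and N9-C6 break, and N8-N9 leaves as dinitrogen. C2-N4 and C6-N5 each rise to a double bond, and N5-N4 drops to a single bond. C2 carries a methyl group, C6 carries a hydrogen, and the dimethylamino group stands on the carbon next to C6.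

B: Would those two breaking bonds be equal, seen from the structures alone?

A: The forecaster reasoned that they would be unequal. It argued that quaternary C2 would spread the developing electron deficiency better than C6. The forecaster judged that the amino group would give C6 only secondary help. It expected C2-N8 to be stretched further than N9-C6 at the saddle point, and it guessed a distance for each bond on that footing.

B: And the height of the climb?

A: The forecaster reasoned that two bonds would break with scant bonding in return until the nitrogen triple bond developed. It argued that the conjugation gained in the product ring would lower the cost.

B: Where should the saddle point sit?

A: It judged that a strongly downhill product side and moderately stretched bonds would make the transition state central, roughly midway along the path.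

B: Now the calculation. How high is the climb?

A: Unless something else is named, barriers are counted from the reactant at its lowest located minimum and given in electronic energy, in the gas phase, at ωB97X-D/def2-TZVP//B3LYP-D3(BJ)/def2-SVP. The calculation arrives at a barrier of 15.1 kcal/mol in electronic energy above the reactant at its lowest located minimum at ωB97X-D/def2-TZVP//B3LYP-D3(BJ)/def2-SVP in the gas phase. The blind forecast of 27.0 kcal/mol for the barrier in electronic energy above the reactant at its lowest located minimum at ωB97X-D/def2-TZVP//B3LYP-D3(BJ)/def2-SVP in the gas phase proved 11.9 kcal/mol too high.

B: And the two ends of the step?

A: For these the computed figure is a -35.3 kcal/mol reaction energy in electronic energy between the separate, relaxed molecules of the two sides at ωB97X-D/def2-TZVP//B3LYP-D3(BJ)/def2-SVP in the gas phase.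

B: Take C2-N8.

A: The optimised reactant has C2-N8 measuring 1.48 Å at the reactant end of the path. The saddle point has C2-N8 measuring 1.86 Å at the transition state. The forecast of 2.25 Å for C2-N8 proved 0.39 Å too long.

B: And the bond at C6?

A: Here the reactant has N9-C6 measuring 1.47 Å at the reactant end of the path, and the saddle point has N9-C6 measuring 1.78 Å at the transition state. The forecast of 2.05 Å for N9-C6 proved 0.27 Å too long. N9-C6 at the transition state, 1.78 Å, is shorter than C2-N8, 1.86 Å.

B: What of the bonds that stay in the ring, and the departing nitrogen pair?

A: Bond orders are Wiberg bond orders in the IAO basis and charges are IAO charges, at B3LYP-D3(BJ)/def2-SVP. The ring bonds show a C2-N4 bond order of 1.27 at the transition state, a C6-N5 bond order of 1.27 and an N5-N4 bond order of 1.54. The departing pair has an N8-N9 bond order of 2.35.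

B: And the two breaking bonds on that same scale?

A: They stand at a C2-N8 bond order of 0.52 and an N9-C6 bond order of 0.59.

B: How far along is the change in those two?

A: C2-N8 has made 46% of its change in bond order, and N9-C6 has made 40% of its change in bond order. The two breaking bonds have made 43% of their change in bond order on average.

B: And the look of the whole path?

A: Along the path the bonds change in one stage. On the position of the saddle point, the blind forecast that the transition state would be central holds: the saddle point is central.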